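What happens to the atoms in `Fc1ccccc1[C:3]#[N+:5][S-:7].FC(F)(F)[C:2]#[CH:9]>>Fc1ccccc1-[c:3]1[n:5][s:7][cH:9][c:2]1C(F)(F)F`, and how far along its path does the saddle point of this step lie?

Start with the bonds that have to be made. There are two new bonds, C3-C2 and S7-C9, and each joins an atom of one molecule to an atom of the other. No bond breaks outright. Two further bonds change their order: C3-N5 and C2-C9 are drawn as triple bonds on the left, and on the right each stands as a bond inside a ring.

As drawn, from left to right, this step is a 1,3-dipolar cycloaddition of a nitrile sulfide to an alkyne.

Now take the molecules one at a time, and read what sits on each reacting atom. In the nitrile sulfide the reacting atoms form a chain of three, C3, N5 and S7. C3 is joined to N5 by the triple bond, N5 carries the formal positive charge, and S7 carries the formal negative charge and has N5 as its one neighbour. C3 bears a phenyl ring, and that ring has a fluorine on the carbon adjacent to the one bonded to C3. So the fluorine stands close to the reacting chain, though on no reacting atom.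

The alkyne has just two reacting atoms, C2 and C9, joined by the triple bond. C2 bears the trifluoromethyl group. C9 is the terminal carbon and bears a hydrogen.

Follow the labels across the arrow. The pairing as drawn joins the carbon with the fluorophenyl ring to the carbon with the trifluoromethyl group, and it joins the sulfur to the carbon with the hydrogen. C3 then has three neighbours: the phenyl ring, N5 and C2. C2 has C3, C9 and the trifluoromethyl group. C9 has C2, S7 and its hydrogen. N5 and S7 stay neighbours, and this closes the loop of atoms C3, N5, S7, C9 and C2.

The product therefore carries a five-membered ring with nitrogen and sulfur side by side. The fluorophenyl ring and the trifluoromethyl group stand on adjacent ring carbons of it, and the one ring hydrogen stands on the carbon bonded to sulfur.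

At B3LYP-D3(BJ)/def2-SVP in the gas phase: electronic energies, counted from the complex of the two partners; a bond's progress is the share made of its change in Wiberg bond order between the path's two ends.

The barrier comes to 11.8 kcal/mol, the reaction energy to -74.5 kcal/mol.

The saddle point has C3-C2 at 2.41 Å (bond order 0.19) and S7-C9 at 2.61 Å (bond order 0.28).

On the mean the two forming bonds have come 19% of their way at the saddle point; the 205 steps of its class computed alike show a median of 18%, eight of ten between 16% and 20%: this step lies at the upper edge of that span, within a point of its end.

These steps split at their median reaction energy, -75.4 kcal/mol: the more downhill half has its saddle points at a median of 17%, the other half at 19%: in this class the bonds have come less far at the saddle points of the more downhill steps; this step is of the less downhill half.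

Its class beside two others computed alike, in the order of their median reaction energies; each gives that median and the median of how far the bonds have come at the saddle points: this step's class, 205 steps: -75.4 kcal/mol, 18%; a six-electron ring closure of a dienylketene to a cyclohexa-2,4-dienone, 94 steps: -28.2 kcal/mol, 28%; a 1,3-dipolar cycloaddition of nitrous oxide to an alkene, 71 steps: +0.9 kcal/mol, 42%.

Within 2 points of the median of this step's class: there lie eight of ten or more of its steps, and so much a next step of the class has to allow for; less far the more downhill that next step is. On the same geometries the more reliable ωB97M-V/def2-TZVP gives this step a reaction energy of -84.1 kcal/mol. At ωB97M-V/def2-TZVP the median reaction energy for this step's class would be about -83 kcal/mol in place of -75.4 kcal/mol. At ωB97M-V/def2-TZVP the median reaction energy for the 1,3-dipolar cycloaddition of nitrous oxide to an alkene would be about -5 kcal/mol in place of +0.9 kcal/mol, so over half of the steps counted for it are downhill, not uphill.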